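`F/[C:6]([CH3:4])=[CH:7]/[CH:2]=[O:8]`

Fluorine and a methyl group share C6 in the reaction `F/[C:6]([CH3:4])=[CH:7]/[CH:2]=[O:8]>>F[C:6](=[CH2:4])/[CH:7]=[CH:2]\[OH:8]`. As drawn, from left to right, this step is a [1,5] sigmatropic shift of hydrogen from a methyl group, cis to the carbonyl group, to the oxygen of an enone or enal, giving a dienol. The reactant, `[CH3:4]/[C:6](F)=[CH:7]\[CH:2]=[O:8]`, is an aldehyde: C2 carries one hydrogen and the carbonyl oxygen O8, and it is bonded to C7. C7 carries one hydrogen and is doubly bonded to C6, the carbon that bears the fluorine. The methyl carbon C4 holds three hydrogens, among them H4, and O8 holds none. The product, `[CH2:4]=[C:6](F)/[CH:7]=[CH:2]\[OH:8]`, is a dienol with a hydroxyl group on C2 and a methylene end at C4. H4 passes from C4 to O8: the C4-H4 bond breaks and the H4-O8 bond forms. C4-C6 rises to a double bond, C7-C2 rises to a double bond, C6-C7 drops to a single bond and C2-O8 drops to a single bond. Each reaction energy is taken between the reactant and the product, each at its lowest located minimum; all energies are electronic energies in the gas phase; one set of geometries, optimised at B3LYP-D3(BJ)/def2-SVP, serves both levels. This step's reaction energy reads 6.6 kcal/mol at M06-2X/def2-TZVP and 8.8 kcal/mol at ωB97M-V/def2-TZVP, a shift of +2.2 kcal/mol. Within the class, over 225 counted steps, the median shift is +1.8 kcal/mol, with eight of ten between +1.5 kcal/mol and +2.3 kcal/mol; this step, one of those counted, lies inside that span. With a further step of this class in hand, add 1.8 kcal/mol to its reaction energy at M06-2X/def2-TZVP to estimate the one at ωB97M-V/def2-TZVP; 0.5 kcal/mol is the margin, that span's farthest reach from its median; what the margin covers is the shift's spread among the counted steps, not the error of either level. On this step: 6.6 kcal/mol plus 1.8 kcal/mol gives 8.4 kcal/mol, where ωB97M-V/def2-TZVP gives 8.8 kcal/mol, 0.4 kcal/mol away, inside the margin; taken over unchanged, the value at M06-2X/def2-TZVP would lie 2.2 kcal/mol from the one at ωB97M-V/def2-TZVP.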